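Start with what the drawing puts on the reacting atoms in `C[C:3]1=[C:5](Cl)[O:6][C:8](=[O:10])[C:7]1=[O:9]>>C[C:3]([C:5](Cl)=[O:6])=[C:7]=[O:9].[C-:8]#[O+:10]`. C3 carries a methyl group. C5, joined to C3 by the ring double bond, carries a chlorine atom and the ring oxygen O6. C8 and C7 are both carbonyl carbons, with O10 on C8 and O9 on C7, and they are bonded to each other. The starting material is a five-membered ring of four carbons and one oxygen. The substituents on that ring are the methyl group, the chlorine and the two carbonyl oxygens.

The step drawn here, read from left to right, is a loss of carbon monoxide from a furan-2,3-dione to an alpha-oxoketene.

Reading it the way I read any drawn scheme, I walk around the ring. Two bonds break: O6-C8 and C8-C7. Those are the two ring bonds that hold C8, so C8 leaves the ring with O10 still attached. That gives the small product, `[C-:8]#[O+:10]`, and in it C8-O10 rises to a triple bond. The ring is gone from both products. As drawn, no new bond forms between atoms that were apart, and every other change is a change of order between atoms that were already joined.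

Now look at what stays behind, an open chain running from C5 through C3 to C7. O6 has lost C8 and stays on C5, where O6-C5 rises to a double bond. C5 then carries the chlorine and a doubly bonded oxygen, which any synthetic chemist reads as an acid chloride. C3-C5 drops to a single bond. C7-C3 rises to a double bond. C7 has lost C8 and keeps O9, and it is now the ketene carbon, doubly bonded to both C3 and O9. The methyl group stays on C3 and the chlorine stays on C5 from one end of the reaction to the other. Every heavy atom can be traced: C8 and O10 go off as the small product, and the rest stay in the other one. In the open-chain product `C[C:3](=[C:7]=[O:9])[C:5](=[O:6])Cl`, C3 bears the methyl group, the acid chloride carbon C5 and the ketene carbon C7.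

A bond's progress is the share made of its change in Wiberg bond order from end to end of the path; the energies, electronic, in the gas phase, at B3LYP-D3(BJ)/def2-SVP, count from the minimum at the reactant end of the path. This step's barrier is 21.7 kcal/mol and its reaction energy +9.2 kcal/mol. The saddle point in numbers: O6-C8 2.16 Å (bond order 0.18) and C8-C7 1.97 Å (bond order 0.43). At the saddle point the two breaking bonds have come 66% of their way on the mean; its class, 158 steps computed alike, has a median of 69%, with eight of ten from 65% to 74%: this step lies at the lower edge of that span, within a point of its end. Of these steps the half with a reaction energy of +18.8 kcal/mol or under has its saddle points at a median of 67%, the other half at 72%: in this class the bonds have come less far at the saddle points of the less uphill steps; this step is of the less uphill half. From class to class: of the 87 classes computed alike, the third whose median reaction energies are the most downhill (-107.9 kcal/mol to -31.5 kcal/mol) has its classes' saddle points at a median of 27%, the middle third 39%, the third at the uphill end (-9.5 kcal/mol to +39.7 kcal/mol) 51%; this step's class, at +18.8 kcal/mol, is of the last third; for related steps textbooks know this direction, the more downhill the earlier the saddle point, as the Hammond postulate. In 78 of every 100 steps of this step's class the bond that stands in O6-C8's place is further along at the saddle point than the one in C8-C7's, in 0 the other way round; in 22 the two are level or no call can be made; in this step O6-C8 is the further along. On a next step of this step's class allow for 5 points to either side of the class's median: eight of ten or more of its steps lie within that; less far the less uphill that next step is.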